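Which bonds have to be made and broken in `C[N+:5](C)([O-:1])[CH2:4][CH2:9]C1CC1>>C[N:5](C)[OH:1].C1CC1[CH:9]=[CH2:4]`? The step drawn here, read from left to right, is a Cope elimination. You need H9-O1 to form, and you need H9-C9 and C4-N5 to break. What is the molecule on the left? It is `C[N+:5](C)([O-:1])[CH2:4][CH2:9]C1CC1`, a tertiary amine oxide, with a positive formal charge on N5 and a negative formal charge on O1. N5 bears two methyl groups, and C4 is a methylene carbon attached to N5. Where does H9 start? It sits on C9, the carbon next to C4, and C9 also bears the cyclopropyl group. What stands on the right? You find two molecules. One is `C[N:5](C)[OH:1]`, dimethylhydroxylamine, in which O1 bears the former H9 as a hydroxyl group. What becomes of N5? It is a neutral amine nitrogen as drawn, and O1 carries no formal charge. The other molecule is `C1CC1[CH:9]=[CH2:4]`, vinylcyclopropane, in which C9-C4 rises to a double bond, with C4 as the methylene end.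

In this class one molecule becomes two; both reaction energies are differences between the separate, relaxed molecules of the two sides, product side less reactant side; the level is B3LYP-D3(BJ)/def2-SVP in the gas phase, for geometries and harmonic frequencies too; each species counts as an ideal gas at 1 atm, 298.15 K. The electronic reaction energy of this step, 5.3 kcal/mol, becomes -10.9 kcal/mol in free energy: the correction amounts to -16.2 kcal/mol. -13.2 kcal/mol is the entropy term by itself: splitting one molecule into two trades vibration for translation and rotation; the rest of the correction, -3.0 kcal/mol, is zero-point energy and thermal enthalpy. Over all 8,144 computed steps in which one molecule becomes two, whatever their class, none larger than 24 non-hydrogen atoms, the median correction is -15.1 kcal/mol, four in five from -17.1 kcal/mol to -13.3 kcal/mol; without a class to go by, the estimate is the electronic reaction energy less 15.1 kcal/mol, give or take 2.0 kcal/mol. The margin is too narrow for some kinds of splitting, though, which take off about 18 kcal/mol. In this class by itself 66 steps are counted: a median correction of -17.1 kcal/mol, with four in five from -18.4 kcal/mol to -16.2 kcal/mol; this step lies at the upper end of that range. For a further step of the class: take 17.1 kcal/mol off its electronic reaction energy to obtain the one in free energy; margin 1.3 kcal/mol, as far as that range reaches from the median; the margins told here describe the correction's spread, not the reaction energy's accuracy. The coarser rule, worked on this step, gives -9.8 kcal/mol where the calculation has -10.9 kcal/mol: 1.1 kcal/mol apart, inside the coarser rule's margin of 2.0 kcal/mol. By the class's rule the estimate is 5.3 kcal/mol less 17.1 kcal/mol, or -11.8 kcal/mol: a gap of 0.9 kcal/mol to the computed -10.9 kcal/mol, inside that rule's margin of 1.3 kcal/mol; here the class's rule comes nearer.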